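`FC(F)(F)[C:6]([CH2:9][CH2:5][CH:3]=[CH2:8])=[CH2:1]`

The ring of atoms in which the bonds change at the saddle point holds six carbons, C1, C6, C9, C5, C3 and C8, and in the reaction `FC(F)(F)[C:6]([CH2:9][CH2:5][CH:3]=[CH2:8])=[CH2:1]>>FC(F)(F)[C:6](=[CH2:9])[CH2:1][CH2:8][CH:3]=[CH2:5]` all six lie along one open chain. The reactant, `C=CCCC(=C)C(F)(F)F`, is a diene. Read from one end, its chain starts at C1, a methylene end doubly bonded to C6. C6 carries the trifluoromethyl group and is singly bonded to C9. C9 and C5 are the two methylene groups in the middle of the chain, C3 is a methine carbon, and C8 is the other methylene end, doubly bonded to C3. The double bonds are therefore C6-C1 and C8-C3, and the single bonds C9-C6, C5-C9 and C3-C5 separate them. C1 and C8 are the two ends of this chain, and C5-C9 is its midpoint. C8-C1 forms between the ends, and C5-C9 breaks in the same step. C3-C5 rises to a double bond, and so does C9-C6, while C8-C3 and C6-C1 each drop to a single bond. Six bonds change in all, and every one of the six carbons stands at two of them. This is a Cope rearrangement. The product is `C=CCCC(=C)C(F)(F)F`, the same compound as drawn, and only the labels tell its atoms from those of the reactant. The trifluoromethyl group stays on C6, but the chain now runs C9, C6, C1, C8, C3, C5, with C9 and C5 as its ends. At the saddle point the six-membered ring of reacting atoms is a boat.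

Energies are electronic, at B3LYP-D3(BJ)/def2-SVP; the barrier is counted from the minimum at the reactant end of the path; each number in a solvent rests on single points at the gas-phase geometries and is set against the gas phase; 0.5 kcal/mol or less counts as about the same. The calculation gives this rearrangement a barrier of 37.1 kcal/mol in the gas phase. The conductor-like model lowers the barrier by 0.3 kcal/mol in acetonitrile and lowers it by 0.2 kcal/mol in toluene: both count as about the same as in the gas phase. SMD lowers the barrier by 0.4 kcal/mol in acetonitrile and lowers it by 0.2 kcal/mol in toluene: both count as about the same as in the gas phase. For each solvent the two continuum models, the conductor-like one and SMD, give barriers within 0.5 kcal/mol of each other. Charges are IAO charges. The labelled atoms are the six chain carbons as drawn, C1, C6, C9, C5, C3 and C8, and at them C8-C1 forms, C5-C9 breaks, C3-C5 and C9-C6 rise to double bonds, and C8-C3 and C6-C1 drop to single bonds. At the transition state the labelled atoms bear about as much charge, signs aside, as at the reactant end of the path. Take 100 steps computed alike whose labelled atoms bear about as much charge, signs aside, at the transition state: acetonitrile in the conductor-like model lowers the barrier in 51 of them, leaves it about the same in 33 and raises it in 16; this step is among the 33 with about the same barrier; in SMD acetonitrile leaves this step's barrier about the same.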